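Two bonds have to be made and one broken in the reaction `FC(F)(F)c1ccc([C:9]#[CH:8])cc1.C[S:4][OH:2]>>C[S@:4](/[CH:8]=[CH:9]/c1ccc(C(F)(F)F)cc1)=[O:2]`: C9-H2 and C8-S4 form, and O2-H2 breaks. The step drawn here, read from left to right, is a syn addition of a sulfenic acid to an alkyne over five centres, giving the vinyl sulfoxide. The two reactants can be read off the drawing. The alkyne `[CH:8]#[C:9]c1ccc(C(F)(F)F)cc1` has a terminal carbon, C8, that bears one hydrogen, and an inner carbon, C9, that bears the benzene ring; the trifluoromethyl group stands para to the alkyne on that ring. The sulfenic acid `C[S:4][OH:2]` carries a methyl group on S4, and S4 is joined to O2, which bears H2. In the vinyl sulfoxide `C[S@@:4](=[O:2])/[CH:8]=[CH:9]/c1ccc(C(F)(F)F)cc1`, S4 keeps its methyl group and holds O2 and C8, while C9 holds the former H2 and the ring. H2 thus moves from O2 to C9, and S4 ends up on the terminal carbon. C8 and C9 are joined by a triple bond in the alkyne and by a double bond in the vinyl sulfoxide, and S4-O2, as drawn, goes from a single to a double bond. Five atoms are therefore involved: C8, C9, H2, O2 and S4.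

For what comes next, unless something else is named, an energy here is an electronic energy at B3LYP-D3(BJ)/def2-SVP in the gas phase, and a barrier is counted from the complex of the two partners. By bond order is meant the Wiberg bond order in the IAO basis, by charge the IAO charge. Following the path from the reactant end, the atoms to look at are H2, O2 and C9, and with them S4 and C8. At 1% of the stretch of the path in which the bonds change the electronic energy at B3LYP-D3(BJ)/def2-SVP in the gas phase is 9.8 kcal/mol above the complex of the two partners, with C9-H2 at 1.99 Å (bond order 0.06), C8-S4 at 2.85 Å (0.07), O2-H2 at 0.99 Å (0.80).

Where does the transition state lie on this stretch? The transition state is reached at 50% of the stretch of the path in which the bonds change. How high is it? The step carries a barrier in electronic energy above the complex of the two partners at B3LYP-D3(BJ)/def2-SVP in the gas phase that comes to 18.6 kcal/mol. Beside this stands a barrier in electronic energy above the complex of the two partners at ωB97M-V/def2-TZVP//B3LYP-D3(BJ)/def2-SVP in the gas phase that comes to 20.5 kcal/mol. Is the transition state early or late? Early or late is judged here by the bond orders: on average the three forming and breaking bonds have come 39% of their way at the transition state (early under 40%, late over 60%), which makes it early; the place on the way, in per cent of the stretch, is a second measure. The path runs in one stage.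

Do O2-H2 and C9-H2, the two bonds at H2, change together or one after the other? Along the path O2-H2 and C9-H2 change together. How do the same two bonds stand against each other at the transition state? At the transition state, O2-H2 and C9-H2 are about equally far along. At what place on the stretch has C8-S4, the bond at S4, reached the middle of its change? C8-S4 has made half of its change by 51% of the stretch of the path in which the bonds change.

The next bond to look at is O2-H2, and with it the new bond at C9. At 76% of the stretch of the path in which the bonds change the electronic energy at B3LYP-D3(BJ)/def2-SVP in the gas phase is 0.1 kcal/mol below the complex of the two partners, with C9-H2 at 1.11 Å (bond order 0.81), C8-S4 at 2.06 Å (0.74), O2-H2 at 1.71 Å (0.10). The point at 76% of that stretch is not the path's end: its energy stands 16.8 kcal/mol above the minimum at the product end of the path. The calculation finds a reaction energy of -16.9 kcal/mol in electronic energy between the minima at the two ends of the path at B3LYP-D3(BJ)/def2-SVP in the gas phase. A basis as small as def2-SVP describes oxidised sulfur poorly. With the geometries unchanged, a better level, ωB97M-V/def2-TZVP, gives this step a reaction energy of -25.2 kcal/mol.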